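The bonds to be made and broken can be read from the drawing: `CCC[C:5]#[N+:8][N-:7][C:2](C)=[CH2:1]>>CCC[C:5]1=[N:8][N:7]=[C:2](C)[CH2:1]1`. C5-C1 is the one bond that forms, and no bond breaks. The new link joins the two ends of the open chain, so a ring closes. The product is a five-membered ring. C2-C1 drops to a single bond and N7-C2 rises to a double bond. C5-N8 is drawn triple on the left and double on the right. The formal charges of the left side, plus on N8 and minus on N7, are gone on the right. A propyl chain stands on C5, a methyl group on C2, and C1 is a methylene end. The step drawn here, read from left to right, is a 1,5-electrocyclisation of an N-vinyl nitrile imine.

What has to be known about the saddle point? The plainest question is how close C5 and C1 are there. The optimised structure of the saddle point has C5-C1 measuring 2.40 Å at the transition state, and the ring of the product has C5-C1 measuring 1.51 Å at the product end of the path. Bond orders are the next thing to ask for: the bond orders are of Wiberg's kind, in the IAO basis and the charges are IAO charges, at B3LYP-D3(BJ)/def2-SVP. How far has the new bond come? The calculation finds a bond order of 0.33 for C5-C1 at the transition state, and C5-C1 has covered 26% of the way to its product bond order. This is an early transition state.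

And the bonds around the ring, do they keep the same pace? The saddle point has a bond order of 2.05 for C5-N8 at the transition state, a bond order of 1.52 for C2-C1 and a bond order of 1.33 for N7-C2. N7-N8, drawn single on both sides, stands with a bond order of 1.33 for N7-N8. Along the path the bonds change in one stage.

Does the methylene end change its charge on the way to the saddle point? The optimised structures have C1 with a charge of -0.39 e at the reactant end of the path and C1 with a charge of -0.39 e at the transition state. And the other end of the new bond? There the structures have C5 with a charge of -0.01 e at the reactant end of the path and C5 with a charge of 0.06 e at the transition state.

Now the height of the climb: barriers are counted from the minimum at the reactant end of the path; unless something else is named they are given in electronic energy, in the gas phase, at ωB97M-V/def2-TZVP//B3LYP-D3(BJ)/def2-SVP. How high is the barrier, and how much hangs on the functional and the basis set? Keeping the structures of the saddle point and of the minima on both sides as B3LYP-D3(BJ)/def2-SVP gave them, the barrier in electronic energy above the minimum at the reactant end of the path in the gas phase is 17.5 kcal/mol at B3LYP-D3(BJ)/def2-SVP, 17.3 kcal/mol at PBE0-D3(BJ)/def2-SVP, 15.7 kcal/mol at PBE0-D3(BJ)/def2-TZVP, 15.8 kcal/mol at ωB97X-D/6-311+G(d,p) and 14.2 kcal/mol at ωB97M-V/def2-TZVP. Does a surrounding continuum move it? Going from the gas phase to the SMD (solvation model based on density) continuum model of toluene at B3LYP-D3(BJ)/def2-SVP, in electronic energy, moves the barrier, counted from the reactant at its lowest located minimum, by 0.1 kcal/mol, which counts as about the same. Where does the step end? The ring closure comes out with a -49.5 kcal/mol reaction energy in electronic energy between the minima at the two ends of the path at ωB97M-V/def2-TZVP//B3LYP-D3(BJ)/def2-SVP in the gas phase.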